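Start with the groups, and read them off the reactant as it is drawn: `CCOC(=O)[C:11]1=[CH:5][C@H:8]2[CH2:2][CH2:7][C@@H:9]1[C:1](C#N)=[C:4]2C#N`. An ethyl ester group sits on C11, and a cyano group sits on each of C1 and C4. What do the two bridgehead carbons, C8 and C9, carry? One hydrogen each, and beyond that only ring bonds. C5, the neighbour of C11, carries one hydrogen as well. C2 and C7 are methylene carbons, with two hydrogens each and no group. You can now place the neighbours too: C9 stands between the ester-bearing C11 and the cyano-bearing C1, while C8 stands between C5 and the cyano-bearing C4.

Now the right-hand side: `CCOC(=O)[c:11]1[cH:5][cH:8][c:4](C#N)[c:1](C#N)[cH:9]1` and `[CH2:2]=[CH2:7]`. The step drawn here, read from left to right, is a retro-Diels-Alder loss of an alkene from a bicyclooctadiene to an arene.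

What links what in the reactant? C8 and C9 are joined by three bridges: one through C5 and C11, one through C4 and C1, and one through C2 and C7. The first two bridges are drawn with a double bond, C5-C11 and C1-C4, and the third is saturated. Which bonds break? There are two, C8-C2 and C9-C7, and both belong to the saturated bridge. Does any bond form between atoms that were unbonded? None does; everything else on the list of changes is a change of bond order. C7-C2 rises to a double bond, and that bridge leaves as ethene, which bears no group. The atoms C8, C5, C11, C9, C1 and C4 stay joined in the ring they already share. In that ring, C8-C5, C8-C4, C11-C9 and C9-C1, all single as drawn in the reactant, gain double-bond character. C5-C11 and C1-C4, double as drawn, become bonds of the arene. Where do the groups end up? They stay where they were: the ester on C11, the cyano groups on the neighbouring C1 and C4, and hydrogens on C5, C8 and C9. So the question for you is this: how far along the path from the reactant to the two products does the saddle point lie?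

At B3LYP-D3(BJ)/def2-SVP in the gas phase: electronic energies, counted from the minimum at the reactant end of the path; a bond's progress is the share made of its change in Wiberg bond order between the path's two ends. This step's barrier is 30.2 kcal/mol and its reaction energy +0.3 kcal/mol. The saddle point in numbers: C8-C2 2.15 Å (bond order 0.44) and C9-C7 2.09 Å (bond order 0.47). On the mean the two breaking bonds have come 53% of their way at the saddle point; the 43 steps of its class computed alike show a median of 50%, eight of ten between 49% and 50%: this step lies over the upper end of that span. These steps split at their median reaction energy, -10.3 kcal/mol: the more downhill half has its saddle points at a median of 49%, the other half at 50%: within a point of each other: in this class the two halves do not part; this step is of the less downhill half. Three classes, computed alike and ordered by their median reaction energies, each with that median and, behind it, the median of how far the bonds have come at its saddle points: 65 steps of the kind a loss of carbon dioxide from a dioxazolone to an isocyanate (the Lossen type): -46.0 kcal/mol, 45%; this step's own class, 43 steps: -10.3 kcal/mol, 50%; 71 steps of the kind a 1,3-dipolar cycloaddition of nitrous oxide to an alkene: +0.9 kcal/mol, 42%. On a next step of this step's class allow for one point to either side of the class's median: eight of ten or more of its steps lie within that. At the more reliable ωB97M-V/def2-TZVP the median reaction energy for the 1,3-dipolar cycloaddition of nitrous oxide to an alkene would be about -5 kcal/mol in place of +0.9 kcal/mol, so over half of the steps counted for it are downhill, not uphill.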